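What sits on the reacting atoms? The reaction as drawn is `COC/[CH:2]=[CH:7]/[CH:5]=[CH2:8].CCC[CH:1]=[O:6]>>CCC[C@@H:1]1[C@@H:2](COC)[CH:7]=[CH:5][CH2:8][O:6]1`. C2 carries a methoxymethyl group, C8 is a bare methylene end, C1 carries a propyl chain and O6 is the carbonyl oxygen. Which bonds must change? C2-C1 and C8-O6 form and close a ring of six atoms. C1-O6, C2-C7 and C5-C8 each drop to a single bond, and C7-C5 rises to a double bond.

As drawn, from left to right, this step is a hetero-Diels-Alder reaction of a diene with a heterodienophile.

What could be said before any calculation? The forecaster judged the aldehyde a poor partner for this diene. It reasoned that the carbon-oxygen double bond is strong and that no electron-withdrawing group lowers its acceptor orbital. The forecaster assumed that the alkoxymethyl group would give the diene only weak help. The barrier should stand above that of a simple all-carbon pair. The forecaster argued that a carbon-oxygen double bond gives back less on becoming a single bond than an all-carbon cycloaddition would. It expected a moderately downhill step.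

A number needs a convention. Energies are given in electronic energy at ωB97M-V/def2-TZVP//B3LYP-D3(BJ)/def2-SVP in the gas phase and a barrier is counted from the separated molecules, unless something else is named. The transition state computed for this step is the exo one; the endo one lies lower in energy. For the height of the saddle point, the calculation arrives at a barrier of 28.8 kcal/mol at ωB97M-V/def2-TZVP//B3LYP-D3(BJ)/def2-SVP in the gas phase, in electronic energy, above the separated molecules. The blind forecast of 28.0 kcal/mol for the barrier in electronic energy above the separated molecules at ωB97M-V/def2-TZVP//B3LYP-D3(BJ)/def2-SVP in the gas phase came out 0.8 kcal/mol too low, which counts as a hit.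

Is that bare figure the whole story? Zero-point energy brings a barrier of 31.5 kcal/mol at ωB97M-V/def2-TZVP//B3LYP-D3(BJ)/def2-SVP in the gas phase, in electronic energy with zero-point energy, above the separated molecules. Enthalpy comes next, with a barrier of 30.4 kcal/mol at ωB97M-V/def2-TZVP//B3LYP-D3(BJ)/def2-SVP in the gas phase, in enthalpy, above the separated molecules. The free energy of activation is the difference in Gibbs energy between the saddle point and the separated molecules in their standard state. Which free energy, though? The harmonic treatment yields a barrier of 45.2 kcal/mol at ωB97M-V/def2-TZVP//B3LYP-D3(BJ)/def2-SVP in the gas phase, in free energy (harmonic, 1 atm), above the separated molecules. Grimme's handling of the low modes yields a barrier of 45.9 kcal/mol at ωB97M-V/def2-TZVP//B3LYP-D3(BJ)/def2-SVP in the gas phase, in free energy (low modes after Grimme, 1 atm), above the separated molecules. What does the standard state do? The harmonic figure becomes a barrier of 43.3 kcal/mol at ωB97M-V/def2-TZVP//B3LYP-D3(BJ)/def2-SVP in the gas phase, in free energy (harmonic, 1 M), above the separated molecules. With Grimme's low modes it becomes a barrier of 44.0 kcal/mol at ωB97M-V/def2-TZVP//B3LYP-D3(BJ)/def2-SVP in the gas phase, in free energy (low modes after Grimme, 1 M), above the separated molecules.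

Are these figures tied to one level? One set of structures, the saddle point and the minima on both sides as optimised at B3LYP-D3(BJ)/def2-SVP, gives a barrier in electronic energy above the separated molecules in the gas phase of 23.4 kcal/mol at B3LYP-D3(BJ)/def2-SVP, 27.3 kcal/mol at M06-2X/6-311+G(d,p), 24.8 kcal/mol at M06-2X/6-31G(d), 27.1 kcal/mol at ωB97X-D/def2-SVP and 28.8 kcal/mol at ωB97M-V/def2-TZVP. How far does each stand from the level of the geometries? Set against B3LYP-D3(BJ)/def2-SVP, M06-2X/6-31G(d)//B3LYP-D3(BJ)/def2-SVP raises the barrier, counted from the separated molecules, by 1.4 kcal/mol; both barriers are in electronic energy in the gas phase. Next, set against B3LYP-D3(BJ)/def2-SVP, M06-2X/6-311+G(d,p)//B3LYP-D3(BJ)/def2-SVP raises the barrier, counted from the separated molecules, by 3.9 kcal/mol; both barriers are in electronic energy in the gas phase. Last, set against B3LYP-D3(BJ)/def2-SVP, ωB97X-D/def2-SVP//B3LYP-D3(BJ)/def2-SVP raises the barrier, counted from the separated molecules, by 3.7 kcal/mol; both barriers are in electronic energy in the gas phase.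

Where does the step lead? The step yields a reaction energy of -15.2 kcal/mol at ωB97M-V/def2-TZVP//B3LYP-D3(BJ)/def2-SVP in the gas phase, in electronic energy, between the minima at the two ends of the path. The level of the geometries gives a reaction energy of -11.6 kcal/mol at B3LYP-D3(BJ)/def2-SVP in the gas phase, in electronic energy, between the minima at the two ends of the path. Last comes a reaction energy of -26.2 kcal/mol at ωB97M-V/def2-TZVP//B3LYP-D3(BJ)/def2-SVP in the gas phase, in electronic energy, between the separate, relaxed molecules of the two sides. The blind forecast of -20.0 kcal/mol for the reaction energy in electronic energy between the separate, relaxed molecules of the two sides at ωB97M-V/def2-TZVP//B3LYP-D3(BJ)/def2-SVP in the gas phase came out 6.2 kcal/mol too high.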